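On seeing the structures, the forecaster thought of an insertion. The carbon of `[C-:6]#[O+:1]` would have to wedge itself into the bond between the carbonyl carbon and the nitrogen of `O=[C:7](CO)[NH:9]O`. As drawn, C7-C6 forms, N9-C6 forms and N9-C7 breaks, and the product is `O=[C:7](CO)[C:6](=[O:1])[NH:9]O`, in which C6 sits between C7 and N9 and carries O1 as its carbonyl oxygen.

What would this cost? The forecaster reasoned that C6 must accept from the lone pair on N9 and donate toward C7 in the same act. It judged carbon monoxide to be feeble in both roles. The forecaster argued that the bond to be severed is stabilised by delocalisation from the nitrogen into the carbonyl group, and that cutting it with no catalyst should be costly. The hydroxyl group on N9 was expected to weaken the nitrogen as a donor somewhat. The hydroxymethyl group on C7 was expected to change next to nothing. The forecaster concluded that neither substituent would rescue the step.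

What would the saddle point look like? The forecaster pictured a triangle of C6, C7 and N9, with every edge a partial bond. It reasoned that all three bonds change at once, so the transition state should lie in the middle of the path. The forming N9-C6 contact was expected to be stretched beyond an ordinary single bond yet still within bonding distance. The breaking N9-C7 bond was expected to be lengthened noticeably from its value in the starting molecule.

Now the names used in what comes next: partner A is `[C-:6]#[O+:1]`, which bears O1 and C6, and partner B is `O=[C:7](CO)[NH:9]O`, which bears C7 and N9.

Where does the nitrogen stand at the optimised saddle point? On the side of the new bond the structure has N9-C6 measuring 1.79 Å at the transition state, against N9-C6 measuring 1.34 Å at the product end of the path. The blind forecast of 1.62 Å for N9-C6 at the transition state is 0.17 Å shorter than the calculated value.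

The old bond to nitrogen is the next question. It starts with N9-C7 measuring 1.36 Å at the reactant end of the path, and the saddle point shows N9-C7 measuring 1.61 Å at the transition state. The forecast of 1.75 Å for N9-C7 is 0.14 Å longer than the calculated value and counts as a hit.

The third edge of the triangle is the carbon-carbon contact, for which the calculation finds C7-C6 measuring 1.61 Å and then C7-C6 measuring 1.53 Å at the product end of the path. The structure has a single imaginary frequency of 435i cm-1, and of the stretching of the three forming and breaking bonds in the imaginary mode, N9-C6 makes up 62%.

How far has each bond come? A convention is needed for that: the bond orders are of Wiberg's kind, in the IAO basis and the charges are IAO charges, at B3LYP-D3(BJ)/def2-SVP. By this count C7-C6 has made 81% of its change in bond order at the transition state. For the two bonds at nitrogen, N9-C6 has made 39% of its change in bond order and N9-C7 has made 44% of its change in bond order. Over the triangle as a whole, on average the three forming and breaking bonds stand at 55% of their change in bond order. The blind forecast that the transition state would be central holds: this is a central transition state.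

The height of the barrier remains. For the energies, what follows is electronic energy at ωB97M-V/def2-TZVP on geometries from B3LYP-D3(BJ)/def2-SVP in the gas phase wherever nothing else is named, with each barrier counted from the separated molecules. On the level of the geometries themselves the climb can be split between the two molecules: the 1.1 kcal/mol of electronic energy to distort partner A, the 32.5 kcal/mol of electronic energy to distort partner B and the electronic interaction energy of 15.8 kcal/mol between them add up to the barrier of 49.4 kcal/mol in electronic energy above the separated molecules at B3LYP-D3(BJ)/def2-SVP in the gas phase. Of the two costs of distortion, the electronic distortion energy of partner A at B3LYP-D3(BJ)/def2-SVP in the gas phase, 1.1 kcal/mol, is smaller than that of partner B, 32.5 kcal/mol.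

The single-point energy on that geometry yields a barrier of 57.1 kcal/mol in electronic energy above the separated molecules at ωB97M-V/def2-TZVP//B3LYP-D3(BJ)/def2-SVP in the gas phase. The blind forecast of 48.0 kcal/mol for the barrier in electronic energy above the separated molecules at ωB97M-V/def2-TZVP//B3LYP-D3(BJ)/def2-SVP in the gas phase lies 9.1 kcal/mol under the calculated value.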